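`COC(=O)C[C:8]#[N+:9][S-:2].c1coc([CH:7]=[CH2:4])n1`

In this case each reacting atom can be placed by its neighbours in the drawn structures. One partner contains an open chain of carbon, nitrogen and sulfur, C8, N9 and S2, drawn with a triple bond between C8 and N9, a formal positive charge on N9 and a formal negative charge on S2. C8 carries a methylene group, and that methylene group carries a methyl ester group, one carbon away from the chain. The other partner is a vinyl group on an oxazole ring. C7 is the vinyl carbon attached to the ring, at the ring carbon that lies between oxygen and nitrogen. C4 is the methylene end of the vinyl group, with two hydrogens and no other substituent. The reaction as drawn is `COC(=O)C[C:8]#[N+:9][S-:2].c1coc([CH:7]=[CH2:4])n1>>COC(=O)C[C:8]1=[N:9][S:2][CH2:4][C@H:7]1c1ncco1`.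

Reading across the arrow, C8-C7 forms and S2-C4 forms. These new bonds join the two ends of the chain to the two vinyl carbons. C7-C4 drops to a single bond. C8-N9 is drawn triple on the left and double on the right. N9 and S2 remain joined, and the product is drawn with no formal charges. The product holds a new five-membered ring. Its atoms run C8, N9, S2, C4, C7 and back to C8. The methylene group with its ester stays outside this ring on C8, and the oxazole stays outside it on C7, so the two substituents stand on neighbouring ring atoms. Sulfur is bonded to C4, the ring methylene, which bears no substituent. C7 keeps one hydrogen and is drawn as a stereocentre. The ester group and the oxazole ring appear unchanged on both sides of the arrow. The drawings fix which atoms end up joined; they give neither an energy nor a sequence for the new bonds.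

Energies are electronic, at B3LYP-D3(BJ)/def2-SVP; the barrier is counted from the complex of the two partners; each number in a solvent rests on single points at the gas-phase geometries and is set against the gas phase; 0.5 kcal/mol or less counts as about the same. For this step the calculation finds a barrier of 10.5 kcal/mol in the gas phase. For acetonitrile, the conductor-like model raises the barrier by 1.5 kcal/mol; SMD raises it by 1.6 kcal/mol. For toluene, the conductor-like model raises the barrier by 0.8 kcal/mol; SMD raises it by 1.2 kcal/mol. Of the two solvents in the conductor-like model, acetonitrile gives the higher barrier, by 0.7 kcal/mol. By charge is meant the IAO charge. The labelled atoms as drawn are C8, N9 and S2 of the chain and C7 and C4 of the vinyl group; C8-C7 and S2-C4 form at them, and C8-N9 and C7-C4 change their order. The labelled atoms bear 0.12 e more charge, whatever its sign, at the transition state than at the reactant end of the path. In every 100 of the 2,962 steps computed alike whose labelled atoms bear over 0.10 e more charge, signs aside, at the transition state, acetonitrile in the conductor-like model lowers the barrier in 71, raises it in 9 and leaves it about the same in 20: this step belongs to the 9 with the higher barrier; in SMD acetonitrile raises this step's barrier.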